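`CCC[C:2]1=[C:5](OC)[CH2:8][C:1](=O)[O:4][CH2:9]1>>CCC[C:2]([C:5](OC)=[CH2:8])=[CH2:9].O=[C:1]=[O:4]`

`CO[C:5]1=[C:2](C=O)[CH2:9][O:4][C:1](=O)[CH2:8]1>>CO[C:5]([C:2](C=O)=[CH2:9])=[CH2:8].O=[C:1]=[O:4]`

Each of the two reactions drawn here, read from left to right, is a retro-hetero-Diels-Alder loss of carbon dioxide from a 3,6-dihydro-2-pyranone to a diene.

The propyl member and the formyl member share the same six-membered ring, a cyclic ester built from C2, C5, C8, C1, O4 and C9. In both, C1 is the ester carbonyl carbon, O4 is the ring oxygen, and C8 and C9 are ring methylene carbons. C5 carries a methoxy group and is double-bonded to C2. The bond changes are shared as well. C8-C1 breaks and C9-O4 breaks, and no two atoms become newly bonded. C8-C5 rises to a double bond, C2-C9 rises to a double bond, and C5-C2 drops to a single bond. O4-C1 rises to a double bond, and C1, O4 and the carbonyl oxygen leave as carbon dioxide. The one change from member to member is the group on C2: a propyl chain in the propyl member, a formyl group in the formyl member. C2 neither gains nor loses a neighbour, and it sits next to C9, which loses O4. Each reaction gives carbon dioxide and an open-chain diene with C8 and C9 as its two methylene ends, the methoxy group on C5 and the propyl or formyl group on C2.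

Which barrier is the lower is said only for gaps over 1.0 kcal/mol; the numbers compared are electronic energies in the gas phase; both members' barriers are counted from the reactant at its lowest located minimum; the geometries come from B3LYP-D3(BJ)/def2-SVP for both levels.

At M06-2X/def2-TZVP the calculation gives 35.7 kcal/mol for the propyl member and 39.2 kcal/mol for the formyl member: the two lie 3.5 kcal/mol apart, and the propyl member has the lower barrier.

The propyl member comes to a barrier of 33.6 kcal/mol at ωB97M-V/def2-TZVP, the formyl member to one of 37.3 kcal/mol; the gap is 3.7 kcal/mol, and the lower barrier is the propyl member's.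

Between M06-2X/def2-TZVP and ωB97M-V/def2-TZVP the two barriers move by -2.1 kcal/mol (the propyl member) and -1.9 kcal/mol (the formyl member): the gap (the formyl member's barrier less the propyl member's) goes from +3.5 kcal/mol to +3.7 kcal/mol and so moves by 0.2 kcal/mol.

Taking the counted pairs of the class together, 387 pairs of 306 reactions, barriers move by 1.5 kcal/mol in the median, gaps by 0.2 kcal/mol, each taken without its sign; in eight of ten pairs the gap moves by 0.4 kcal/mol at most; of the 255 pairs whose gap is called at M06-2X/def2-TZVP, the order is kept at ωB97M-V/def2-TZVP by 243, turned round by none and too close to call for 12; this pair is one of those counted.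

For a further pair of this class, the gap at ωB97M-V/def2-TZVP is estimated as the gap at M06-2X/def2-TZVP, plus or minus 0.4 kcal/mol in eight cases of ten; a single barrier is another matter: its median move, 1.5 kcal/mol, is at least twice the gap's, 0.2 kcal/mol; what is counted is how the change of level carries through a pair, not the error of either level.

With 0.2 kcal/mol, the move of this pair's gap lies within the 0.4 kcal/mol that eight of ten keep; the pair's order holds: the propyl member has the lower barrier at M06-2X/def2-TZVP and at ωB97M-V/def2-TZVP.

How often such an estimate holds was counted on some computed cases of the class; for further cases it may hold less often.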